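In `C[C@H:1]1[CH:3]=[C:9](C(F)F)[CH2:8][N:7]=[N:5]1>>C/[CH:1]=[CH:3]\[C:9](C(F)F)=[CH2:8].[N:7]#[N:5]`, the bonds to be broken are C1-N5 and C8-N7, and no bond has to be made between atoms that are unbonded in the reactant. Every other change is a change of order among bonds already present.

As drawn, from left to right, this step is a retro-Diels-Alder loss of dinitrogen from a 3,6-dihydropyridazine to a diene.

What is the starting molecule? It is a six-membered ring of four carbons and two nitrogens. Going round it, the atoms are C1, C3, C9, C8, N7 and N5, and N5 is bonded back to C1. The ring holds two double bonds as drawn, one between C3 and C9 and one between N7 and N5. The remaining ring bonds are single.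

What sits at the reacting atoms? C1 bears a methyl group and one hydrogen, and it is the stereocentre of the molecule. C3 bears one hydrogen. C9 bears the difluoromethyl group. C8 is a methylene carbon with two hydrogens. N7 and N5 bear nothing beyond their ring neighbours.

What becomes of the two nitrogens? They leave the ring as a pair. N7-N5 rises to a triple bond, and the fragment is dinitrogen, `N#N`, with no carbon attached.

What becomes of the four ring carbons? They remain as an open chain, `[CH2:8]=[C:9](/[CH:3]=[CH:1]\C)C(F)F`. C1-C3 rises to a double bond, C9-C8 rises to a double bond, and C3-C9 drops to a single bond. The new double bond at C1 is drawn cis and carries the methyl group, C1 is a stereocentre no longer, and C8 is now a terminal methylene end.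

Both barriers count from the reactant at its lowest located minimum, at B3LYP-D3(BJ)/def2-SVP in the gas phase, with geometries and harmonic frequencies of that level; in this class one molecule passes through the saddle point. The energy that vibrations keep at absolute zero, the zero-point energy, differs between starting point and saddle point: that difference is added. The barrier goes from 13.6 kcal/mol in electronic energy to 11.9 kcal/mol with zero-point energy: by -1.7 kcal/mol. 337 reactions of the class are counted: their median correction is -1.8 kcal/mol, and four of five run from -2.0 kcal/mol to -1.6 kcal/mol. Taking 1.8 kcal/mol off the electronic barrier of each of these reactions gave the one with zero-point energy to within 0.2 kcal/mol in at least four cases in five: the margin to keep. Here: 13.6 kcal/mol less 1.8 kcal/mol leaves 11.8 kcal/mol, against 11.9 kcal/mol computed: 0.1 kcal/mol apart, inside the margin.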